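`F/[CH:6]=[CH:8]/[CH2:5][Si:4](F)(F)F>>F[C@H:6]([CH:8]=[CH2:5])[Si:4](F)(F)F`

`FC(F)(F)c1cccc(/[CH:6]=[CH:8]/[CH2:5][Si:4](F)(F)F)c1>>FC(F)(F)c1cccc([C@@H:6]([CH:8]=[CH2:5])[Si:4](F)(F)F)c1`

The two reactions drawn here belong to one class: read from left to right, each is a 1,3-silyl shift of an allylsilane.

What stays the same in both reactions is the reacting frame: a chain of three carbon atoms, C5, C8 and C6, with a trifluorosilyl group attached to the methylene carbon C5 through Si4. Si4 carries three fluorine atoms in every structure drawn here. In both reactants, C6 and C8 are joined by a double bond, drawn trans, and each of these two carbons bears one hydrogen. The bond changes are common to the two reactions: the Si4-C6 bond forms and the Si4-C5 bond breaks, placing the silicon at the opposite end of the chain. In the same step, C5-C8 rises to a double bond and C8-C6 drops to a single bond.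

The one group that differs is the substituent on C6, the atom that gains the bond to Si4. In the fluoro member this substituent is a single fluorine atom. In the 3-(trifluoromethyl)phenyl member it is a benzene ring bound to C6 through one ring carbon, and the trifluoromethyl group stands further off, meta to that ring carbon. Each product has a vinyl group made of C8 and the terminal methylene C5. C6 now carries four different substituents: hydrogen, the varied group, the trifluorosilyl group and the vinyl group. Each product is drawn as a single enantiomer.

Which barrier is the lower is said only for gaps over 1.0 kcal/mol; the level and the medium stay the same throughout: B3LYP-D3(BJ)/def2-SVP, in the gas phase; a barrier means, for both members, the height above the reactant at its lowest located minimum; one set of geometries, from B3LYP-D3(BJ)/def2-SVP, serves both kinds of energy, and the harmonic frequencies come from there too; zero-point-corrected means that the zero-point energy of the harmonic vibrations is added to the electronic energy.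

The fluoro member comes to a barrier of 53.6 kcal/mol in electronic energy, the 3-(trifluoromethyl)phenyl member to one of 47.1 kcal/mol: the 3-(trifluoromethyl)phenyl member has the lower barrier, by 6.5 kcal/mol.

In the zero-point-corrected energy one finds a barrier of 52.6 kcal/mol for the fluoro member and of 46.2 kcal/mol for the 3-(trifluoromethyl)phenyl member; the 3-(trifluoromethyl)phenyl member's is the lower by 6.4 kcal/mol.

The barriers move by -1.0 kcal/mol for the fluoro member and by -0.9 kcal/mol for the 3-(trifluoromethyl)phenyl member between electronic energy and the zero-point-corrected energy; the gap, the 3-(trifluoromethyl)phenyl member's barrier less the fluoro member's, goes from -6.5 kcal/mol to -6.4 kcal/mol: a move of 0.1 kcal/mol.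

Taking the counted pairs of the class together, 245 pairs of 186 reactions, the sizes of the moves have these medians: 1.0 kcal/mol for a barrier, 0.1 kcal/mol for a gap; for eight of ten gaps the move is 0.2 kcal/mol or less; 158 of the pairs have a gap that is called in electronic energy: in the zero-point-corrected energy the order is kept in 152 of these, turned round in none and too close to call in 6; this pair is one of those counted.

With a further pair of the class in view, the gap in electronic energy stands for the gap in the zero-point-corrected energy, give or take 0.2 kcal/mol in eight cases of ten; a barrier by itself moves by 1.0 kcal/mol in the median, at least twice as far as a gap (0.1 kcal/mol); what is counted is what the change of the kind of energy does to a pair's gap, not the error of the harmonic treatment.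

For this pair the gap's move is 0.1 kcal/mol: within the 0.2 kcal/mol that covers eight cases of ten; and the order stands: the lower barrier is the 3-(trifluoromethyl)phenyl member's in electronic energy and in the zero-point-corrected energy.

How often such an estimate holds was counted on some computed cases of the class; for further cases it may hold less often.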